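Read from left to right, `C/[N:6]=[C:4](\C)[O:8][C:1](=O)C1CCC1>>C[N:6]([C:4](C)=[O:8])[C:1](=O)C1CCC1` starts from a single molecule in which C4 carries a methyl group, a double bond to N6 and a single bond to O8. As drawn, from left to right, this step is a Mumm rearrangement. N6 bears a methyl group of its own, and the double bond is drawn with this methyl group and the one on C4 on the same side. O8 links C4 to C1, the carbonyl carbon of an acyl group, and C1 also carries a cyclobutane ring of four carbons. The way from N6 to C1 runs through C4 and O8, three bonds in all. In the step, N6-C1 forms and O8-C1 breaks. C4-O8 rises to a double bond, and C4-N6 drops to a single bond. In the product, N6 has three single bonds, to its methyl group, to C4 and to C1, and it carries two acyl groups: C4 is the carbonyl carbon of an acetyl group, with O8 as its oxygen. The class here is one where one molecule passes through the saddle point; the barriers stand above the reactant at its lowest located minimum, and B3LYP-D3(BJ)/def2-SVP, gas phase, supplied energies, geometries and harmonic frequencies. At absolute zero the vibrations still hold energy, the zero-point energy; its change up to the saddle point corrects the electronic barrier. With zero-point energy the barrier of this step reads 16.5 kcal/mol, in electronic energy 17.6 kcal/mol: they differ by the correction, -1.1 kcal/mol. 155 steps counted for the class: a median correction of -0.8 kcal/mol, four in five between -1.1 kcal/mol and -0.6 kcal/mol; this step's correction lies at the lower end of that range. The electronic barrier of a further step, lowered by 0.8 kcal/mol, estimates the barrier with zero-point energy; the margin, 0.3 kcal/mol, was enough for at least four in five counted steps. Here: 17.6 kcal/mol less 0.8 kcal/mol leaves 16.8 kcal/mol, against 16.5 kcal/mol computed: 0.3 kcal/mol apart, inside the margin.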